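Each carbon of the triple bond in `C[C:1]#[C:6]C`, C1 and C6, carries one methyl group. The sulfenic acid `CC(C)[S:3][OH:5]` has an isopropyl group on S3, and S3 is bonded to O5, which carries H5. The product as drawn is `CC(C)[S@@:3](/[C:6](C)=[CH:1]/C)=[O:5]`. As drawn, from left to right, this step is a syn addition of a sulfenic acid to an alkyne over five centres, giving the vinyl sulfoxide. Two bonds form and one breaks: H5 passes from O5 to C1, with the O5-H5 bond breaking and the new C1-H5 bond forming, and S3 is joined to C6 in the new C6-S3 bond. The C1-C6 triple bond of the alkyne is a double bond in the product. C1 there bears the former H5 and a methyl group, C6 bears S3 and a methyl group, and S3, a stereocentre as drawn, bears the isopropyl group, C6 and a doubly bonded O5. Barriers from the separated molecules, in electronic energy, in the gas phase, on geometries optimised at B3LYP-D3(BJ)/def2-SVP. From B3LYP-D3(BJ)/def2-SVP to ωB97M-V/def2-TZVP this step's barrier goes from 11.5 kcal/mol to 17.4 kcal/mol: by +5.9 kcal/mol. The moves of 338 steps computed alike in its class have the median +6.1 kcal/mol; the middle eight tenths reach from +5.4 kcal/mol to +6.8 kcal/mol: this step lies inside that span. To estimate the barrier at ωB97M-V/def2-TZVP of a next step computed alike, take its barrier at B3LYP-D3(BJ)/def2-SVP, add the median of the class and keep 0.7 kcal/mol as allowance; eight of ten or more of the counted steps lay inside. Left as it stands, this step's 11.5 kcal/mol at B3LYP-D3(BJ)/def2-SVP lies 5.9 kcal/mol from its barrier at ωB97M-V/def2-TZVP; after the median is added the sum, 17.6 kcal/mol, stands 0.2 kcal/mol away, within the allowance. This step is itself among the 338 steps counted.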